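Let us put the two reactions side by side on the board and begin with what the drawings show. The hydrogen member is `c1c[c:7]([NH2:2])[nH:9]c1>>C1=C[C:7](=[NH:2])[NH2+:9][CH-]1`, the methyl member is `C[n:9]1ccc[c:7]1[NH2:2]>>C[NH+:9]1[CH-]C=C[C:7]1=[NH:2]`. In each, a five-membered ring carries an amino group on C7, and C7 is bonded to the ring nitrogen N9. H2 sits on the amino nitrogen N2. N2-H2 breaks and N9-H2 forms, and the four atoms N2, C7, N9 and H2 make up the ring of the transition state. The drawn products show N2-C7 as a double bond, a positive formal charge on N9 and a negative one on the ring carbon on the other side of N9.

What do we change? Only the group on N9: a hydrogen in `Nc1ccc[nH]1`, a methyl group in `Cn1cccc1N`. That group stands directly on an atom that receives a new bond.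

From the structures alone, the forecaster reasoned that N9 takes up H2 and ends with the positive charge. It reasoned that a methyl group would steady a nitrogen that is becoming cationic, being polarizable and feeding electron density through the single bonds. The forecaster expected N9 to accept the proton more readily, and it expected the charge-separated transition state to come down along with the product. The methyl member should then have the lower barrier.

Now we need energies, and we fix our convention: what follows is electronic energy at ωB97M-V/def2-TZVP on geometries from B3LYP-D3(BJ)/def2-SVP in the gas phase wherever nothing else is named, with each barrier counted from the minimum at the reactant end of the path. On the barriers, the blind forecast that the methyl member would have the lower barrier does not hold: the barrier in electronic energy above the minimum at the reactant end of the path at ωB97M-V/def2-TZVP//B3LYP-D3(BJ)/def2-SVP in the gas phase for the hydrogen member, 77.4 kcal/mol, and that for the methyl member, 76.5 kcal/mol, are about the same. From one member to the other, the barrier in electronic energy above the minimum at the reactant end of the path at ωB97M-V/def2-TZVP//B3LYP-D3(BJ)/def2-SVP in the gas phase of the methyl member and that of the hydrogen member lie 0.9 kcal/mol apart, which counts as about the same.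

Next we look at each transition state. The changed group stands on N9. We ask about N9-H2, then about N2-H2. For the hydrogen member the calculation gives that N2-H2 at the transition state of the hydrogen member, 1.43 Å, is longer than N9-H2, 1.27 Å. For the methyl member it gives that N9-H2 at the transition state of the methyl member, 1.29 Å, is shorter than N2-H2, 1.40 Å. To speak of how far the bonds have come we need a measure: bond orders are Wiberg bond orders in the IAO basis, at B3LYP-D3(BJ)/def2-SVP. By that measure, N2-H2 and N9-H2 are about equally far along at the transition state of the hydrogen member. Setting the pair against each other, the two members are about the same in the N9-H2 distance, the N2-H2 distance, the mean share of their change in bond order that the two forming and breaking bonds have made and the synchronicity, all at the transition state. As for the place of the saddle point on the path, the transition state is central in both members.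

Where does the step end? According to the calculation, the reaction energy in electronic energy between the minima at the two ends of the path at ωB97M-V/def2-TZVP//B3LYP-D3(BJ)/def2-SVP in the gas phase for the methyl member, 45.6 kcal/mol, is lower than that for the hydrogen member, 48.4 kcal/mol.

One more pair of numbers goes on the board. For one we find a barrier for the hydrogen member of 75.9 kcal/mol in electronic energy above the minimum at the reactant end of the path at B3LYP-D3(BJ)/def2-SVP in the gas phase. For the other the calculation gives a barrier for the methyl member of 76.2 kcal/mol in electronic energy above the minimum at the reactant end of the path at B3LYP-D3(BJ)/def2-SVP in the gas phase.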